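`c1cc(S(=O)([N:3]2[C@@H:5]([CH2:4][CH2:2][CH2:6][CH2:7]2)[CH2:1]CN2CCC(CC2)C)=O)c2ccccc2c1`

The ring C5-C4-C2-C6-C7-N3 is what moves, to answer your question, and here it is in the whole molecule: `c1cc(S(=O)([N:3]2[C@@H:5]([CH2:4][CH2:2][CH2:6][CH2:7]2)[CH2:1]CN2CCC(CC2)C)=O)c2ccccc2c1`. What happens here is a piperidine ring passing out of its chair. Now look at what that ring carries. N3 holds a sulfonyl group, and the sulfur of that group bears a naphthalene. C5, bonded directly to N3, holds a hydrogen and C1. From C1 an ethylene link runs out to the nitrogen of another piperidine ring, and that ring has a methyl group on the carbon across from its nitrogen. C4, C2, C6 and C7 are plain methylene carbons with no substituent, and the whole chain of atoms stays bonded as drawn throughout. Behind both geometries and energies stands a neural network potential named OrbMol v2. The drawing alone leaves several things open for you. Which chair does the ring start in, and is it the lower one? What shape does the ring go to? How deep is the ring's pucker along the way, and what happens to the geometry at N3? What does the step cost in energy?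

Take these in order. The chair is the one in which C1 on C5 is axial, and whether this chair is the lower of the two was not computed. From the chair the ring passes to a twist-boat. The potential stands in for ωB97M-V in def2-TZVPD. Follow the three points along the path. The ring's puckering amplitude moves from 0.55 Å through 0.54 Å at the saddle to 0.73 Å. At the transition state the sum of the three bond angles at N3 comes to 360°; it is about 360° in the chair and about 360° in the twist-boat. Values are gas-phase electronic energy, counted from the starting minimum. The step has a barrier of 9.5 kcal/mol. One initial conformer lies behind the barrier. The step ends 5.6 kcal/mol above its start, leaving 3.9 kcal/mol for the reverse step. The step stops short of the other chair, which was not computed.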